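Which bonds have to be made and broken in `C/[N:4]=[C:6](N)/[C:3](O)=[CH:1]/C>>C[N:4]1[C:6](N)=[C:3](O)[CH:1]1C`? By its class are meant the steps of two public data sets, computed anew, that share its pattern of bonds formed, broken and changed in order between the same elements. Read the reactant along its chain of four heavy atoms: N4, C6, C3, C1. What does N4 carry? It carries a methyl group and a double bond to C6. And C6? It carries an amino group, and a single bond joins it to C3. C3 carries a hydroxyl group and a double bond to C1. C1 stands at the end of the chain with a hydrogen and a methyl group. You are looking at an open-chain azadiene: a nitrogen-carbon double bond and a carbon-carbon double bond, with the single bond C6-C3 between them.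

Now, what has to change? One bond forms, and that is C1-N4, which joins the two ends of the chain. Does any bond break outright? None does, and no atom enters or leaves; you can check this by counting the atoms on both sides of the arrow. The other three changes are changes of order. C3-C1 drops to a single bond. C6-N4 drops to a single bond as well. C6-C3 rises to a double bond. The amino, hydroxyl and methyl groups stay on the atoms that carried them in the reactant, and the hydrogen stays on C1.

What is new in the product? It has a four-membered ring of N4, C6, C3 and C1, with its double bond between C6 and C3. N4 now bears three single bonds, and C1 is now a saturated ring carbon.

On geometries from B3LYP-D3(BJ)/def2-SVP throughout: electronic energies in the gas phase, with barriers from the minimum at the reactant end of the path. -2.0 kcal/mol: by so much this step's barrier moves from M06-2X/def2-TZVP, 54.7 kcal/mol, to ωB97M-V/def2-TZVP, 52.7 kcal/mol. The 261 steps of its class computed alike show -1.6 kcal/mol in the median for that change, eight of ten between -2.2 kcal/mol and -1.2 kcal/mol: this step lies inside that span. Add the class's median to a barrier at M06-2X/def2-TZVP: in eight of ten or more of these steps the sum lay within 0.6 kcal/mol of the barrier at ωB97M-V/def2-TZVP; on a next step of the class allow for as much. For this step the sum is 53.1 kcal/mol and the barrier at ωB97M-V/def2-TZVP 52.7 kcal/mol: 0.4 kcal/mol apart, within the allowance; without the median added the miss is 2.0 kcal/mol; this step is one of the 261 steps counted.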